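The forecaster's first thought on seeing `c1(N2C[C@@H]([C@@H](CC)[NH2+:6][C@:2](OC(C)(C)C)(Oc3ccccc3)[O-:11])CC2)c(cc2c(=O)n(N)c(=O)n(C3CC3)c2c1C)F.c1cc[nH:9][c:3](c1)=[O:5]>>N1(C[C@@H]([C@H]([NH:6][C@:2]([OH:11])(OC(C)(C)C)Oc2ccccc2)CC)CC1)c1c(c2n(C3CC3)c(n(N)c(=O)c2cc1F)=O)C.c1cc[c:3]([n:9]c1)[OH:5]` was that the pyridone should act as a shuttle between N6 and O11 of the substrate. The step is a proton relay via 2-pyridone that turns a zwitterionic tetrahedral adduct into the neutral form. What can be read off the drawing before any number is asked for? C2 carries O11, N6, a phenoxy group and a tert-butoxy group. N6 bears a positive formal charge and O11 a negative one. In the pyridone, N9 carries H9 and C3 carries O5. Two bonds form, O11-H9 and H6-O5, and two break, N6-H6 and N9-H9.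

What would set the height of the barrier? The forecaster judged O11 to be a very strong base and N6 a strong acid. The pyridone should therefore sit tightly against the substrate in the reactant. The forecaster reasoned that the zero-point energy lost in the moving hydrogens might nearly cancel the electronic barrier.

And how far should each hydrogen have moved at the transition state? The forecaster reasoned that O11 would pull hardest on H9, so N9-H9 should be strongly stretched. The forecaster argued that O5 would turn strongly basic only once N9 had given up H9. H6 should therefore sit nearer to N6 than to O5.

Each of these claims needs a number, and a number needs a stated basis. The neural network potential OrbMol v2 supplied energies and structures. Values are gas-phase free energy (298 K, 1 atm, low modes after Grimme), counted from the minimum on the reactant side, save where noted; in that minimum the molecules lie together as a single complex.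

The first thing to settle is the height itself. This step has a 1.7 kcal/mol barrier. The blind guess of 3.0 kcal/mol for the barrier proved 1.3 kcal/mol too high. What separates the two sides of the step? The calculation places them apart by a -3.2 kcal/mol reaction energy, from start to end of the path, the products lying together as one complex. One initial conformer underlies the barrier.

Now the nitrogen that gives up H9. The reactant has N9-H9 at 1.05 Å at the start of the path, and the saddle point has an N9-H9 length of 1.30 Å in the transition structure. The guess of 1.30 Å for N9-H9 proved right to the printed digit. What does the other nitrogen show? Its reactant value is N6-H6 measuring 1.05 Å in the path's first minimum, and the saddle point shows N6-H6 measuring 1.19 Å at the saddle point. N9-H9 at the saddle point, 1.30 Å, is longer than N6-H6, 1.19 Å.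

Lengths locate the hydrogens, but what do the bonds themselves carry? The Wiberg bond orders were taken from GFN2-xTB. The saddle point has N9-H9 with a bond order of 0.41 in the transition structure and N6-H6 with a bond order of 0.54. On the oxygen side it has O11-H9 with a bond order of 0.46 and H6-O5 with a bond order of 0.33. And the carbon-oxygen bonds next to the moving hydrogens? Here the same structure shows C2-O11 with a bond order of 1.12 and O5-C3 with a bond order of 1.34.

That leaves the two oxygens taking up the hydrogens. In the product the computation gives O11-H9 of length 0.99 Å at the path's end and H6-O5 measuring 1.00 Å at the end of the path. For the saddle point, H6-O5 at the saddle, 1.31 Å, is longer than O11-H9, 1.19 Å. The blind forecast of 1.40 Å for H6-O5 in the transition state came out 0.09 Å too long. The potential was trained to match ωB97M-V in def2-TZVPD. To match DFT on steps of this kind, the energy of the saddle point was lowered by three tenths of a kcal/mol.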